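Student: Which bonds change in this step, and what can I say of its barrier?

Tutor: Start from the drawing: `C[C:9](=O)[O:6]/[C:2](C)=[N:5]/CC#N>>C[C:9](=O)[N:5](CC#N)[C:2](C)=[O:6]`. The step drawn here, read from left to right, is a Mumm rearrangement. C9 is the carbonyl carbon of an acetyl group, and in the reactant it is bonded to O6. O6 links C9 to C2, which bears a methyl group and a double bond to N5. N5 bears a cyanomethyl group, whose methylene carbon stands between N5 and the cyano group. The reactant is an isoimide, with the two carbons C2 and C9 on O6. Two bonds are drawn to change at C9: N5-C9 forms and O6-C9 breaks, and C9 passes from O6 to N5. At C2, C2-O6 rises to a double bond and C2-N5 drops to a single bond. The product is an imide: N5 bears C2, C9 and the cyanomethyl group, with C2 and C9 each the carbonyl carbon of an acetyl group.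

The zero of every barrier is the reactant at its lowest located minimum; every structure stays as optimised in the gas phase; a solvent model changes the energy alone; one level serves throughout, B3LYP-D3(BJ)/def2-SVP, and the energies are electronic. The barrier of this step is 16.6 kcal/mol in a conductor-like polarizable continuum model of acetonitrile, 15.9 kcal/mol in the SMD (solvation model based on density) continuum model of acetonitrile: the change of model shifts the barrier by -0.7 kcal/mol. Looking at all 155 counted steps of this class, the barrier shifts by a median of -0.5 kcal/mol, in eight of ten steps by -0.8 kcal/mol to -0.3 kcal/mol; this step belongs to those counted and lies within that span. When a further step of the class is taken up, take 0.5 kcal/mol off its barrier in the conductor-like model of acetonitrile to estimate the one in the SMD model of acetonitrile; the margin on that is 0.3 kcal/mol, the farthest that the span runs from its median; such a margin leaves each model's own error aside; with 0.3 kcal/mol of margin on 0.5 kcal/mol, eight cases of ten share the sign of the shift, while its size runs from -0.8 kcal/mol to -0.3 kcal/mol. For the step at hand, 16.6 kcal/mol less 0.5 kcal/mol gives 16.1 kcal/mol, beside 15.9 kcal/mol computed in the SMD model of acetonitrile; the gap, 0.2 kcal/mol, lies inside the margin; the barrier in the conductor-like model of acetonitrile, left as it is, lies 0.7 kcal/mol from the value computed in the SMD model of acetonitrile.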